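How high is the barrier of the step below?

`[RhH2+:6]<-1<-2(<-[P:1](CC[P:3]1(C)C)(C)C)(<-[OH]C)<-[CH:5](Cn1nc(c3ccccc3c1=O)Cc1ccccc1)=[CH2:2]2>>[RhH+:6]<-1([C@H:5]([CH3:2])Cn2c(c3c(c(n2)Cc2ccccc2)cccc3)=O)(<-[P:3](C)(CC[P:1]1(C)C)C)<-[OH]C`

What happens here is a hydride shift from a cationic rhodium dihydride to the end carbon of a bound alkene. The alkene C5-C2 sits side-on on Rh6, and a methylene on C5 leads to a ring nitrogen of a phthalazinone, whose benzene ring is fused to a ring holding adjacent nitrogens and a carbonyl, with a benzyl group on the far carbon of that ring. Energies and geometries were produced by OrbMol v2 (a neural network potential). An arrow in the drawing shows a ligand atom that lends electrons to the metal, and neighbouring carbons with arrows are held side-on as one unit. Read in this way, the drawing gives the metal its partners: in the starting complex Rh6 holds bis(dimethylphosphino)ethane and methanol. H6 and another hydride also sit on Rh6. In the end form Rh6 is bonded to C5, C2 is a methyl group containing H6, and the diphosphine and methanol stay on the metal. At the start the alkene is already lined up with the bond from Rh6 to H6. The complex carries one positive charge, and the counterion was left out. One arrangement of the ligands was computed.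

The forecaster worked blind, seeing the kind of step, the drawing and a short note on the start, and no number. It took the metal for an electron-poor rhodium centre held by a compact, strongly donating chelate, whose methyl groups added little crowding, with methanol as a weak, labile partner that did not compete much with the alkene. It saw no costly reorganisation ahead, only a short slide of hydrogen through a ring-like arrangement of metal, hydrogen and both alkene carbons. It reasoned that the spherical orbital of hydrogen let it keep bonding to metal and carbon during the shift, while the cationic metal made the bound alkene more electrophilic. Against that it set the cost of placing the metal on the substituted carbon, a more hindered site that made the heterocyclic arm swing. It allowed that the arm might lend the polarised carbon next to the metal some stabilisation, yet it judged the starting alkene complex too stable for a step without a real barrier. It settled on a modest barrier and a fairly early to middling saddle point, with H6 still firmly attached to the metal.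

The calculation then supplies the numbers. OrbMol v2 imitates ωB97M-V/def2-TZVPD, and a small network taught at that level on like steps corrected the electronic energies. Zero-point energy is not part of the electronic energies, and a hydrogen moves in this step. Counting starts at the starting form, in gas-phase electronic energy. On that footing the step has a 5.3 kcal/mol barrier. The barrier belongs to a single starting conformer. For the barrier the forecast stood at 7.0 kcal/mol, 1.7 kcal/mol too high. The end minus the start comes to 0.1 kcal/mol, and the two count as level. Just this step of the cycle was calculated.

The atoms tell the rest of the story. C2-H6 forms, and Rh6-H6 and Rh6-C2 pass into an agostic contact. C2-H6 is 1.19 Å after the step. No length is given for C2-H6 in the transition state, where the method is less certain. The contact between metal and migrating hydrogen gives the forecast its structural test. At the saddle point Rh6-H6 stands at 1.64 Å; it is 1.58 Å before the step and 1.87 Å after the step. The guess for Rh6-H6 at the saddle point, 1.68 Å, ended up 0.04 Å too long. The alkene carbons and the diphosphine complete the picture. Rh6-C2 is 2.27 Å before the step, 2.25 Å at the saddle and 2.33 Å after the step. At the saddle point C5-C2 comes to 1.42 Å; it is 1.37 Å before the step and 1.50 Å after the step. Rh6-C5 is 2.14 Å in the transition state and 2.05 Å after the step. At the transition state the angle Rh6-H6-C2 comes to about 90°; it is 69° before the step and 97° after the step. Rh6-P3 is 2.37 Å before the step, 2.32 Å in the transition state and 2.23 Å after the step. Rh6-P1 goes from 2.26 Å through 2.31 Å at the saddle point to 2.36 Å. It is not drawn, but at the end H6 and C2 are still held by Rh6, an agostic contact.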